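The forecaster had the drawn structures and the list of bonds that change. It had no energy and no distance from the calculation. The reaction as drawn is `COc1cc(F)ccc1-c1cncc(C[N@H+:2](Cc2ccccn2)[C@:10](Oc2ccccc2)(OC(C)(C)C)[O-:3])n1.[c:4]1([nH:7]cccc1)=[O:5]>>c1(cc(ccc1-c1nc(cnc1)C[N:2]([C@@:10](Oc1ccccc1)([OH:3])OC(C)(C)C)Cc1ncccc1)F)OC.[OH:5][c:4]1[n:7]cccc1`

What happens here is a proton relay via 2-pyridone which converts a zwitterionic tetrahedral adduct into the neutral one.

On the left side N2 carries H2 and a positive charge, and O3 on C10 carries a negative charge. C10 also bears a phenoxy group and a tert-butoxy group. N2 also bears two methylene groups, one to a pyridine ring and one to a pyrazine ring that carries the fluoro-methoxyphenyl group. The pyridone holds H7 on its ring nitrogen N7, and its carbonyl oxygen O5 sits on C4. On the right side O3 bears the former H7, O5 bears the former H2, and neither N2 nor N7 has a hydrogen. Two bonds form, O3-H7 and H2-O5, and two break, N2-H2 and N7-H7.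

The forecaster reasoned that a naked alkoxide beside an ammonium would be very costly in the gas phase. It expected a strong drive toward the neutral adduct, and it expected that drive to keep the barrier low. The forecaster thought the barrier would come mainly from compressing the cyclic array and from the pyridone giving up its amide-like stabilisation.

For the two protons, the forecaster reasoned that O3 would be the strongest base present and that the ring hydrogen of the pyridone would be reasonably acidic. It pictured H7 largely delivered to O3 in the transition structure. That should leave O5 pyridonate-like and basic enough to strip H2 from N2. The forecaster expected the highest point to come with H2 in flight. The forecaster judged N2 a fairly good acid on account of its electron-withdrawing substituents, and it expected the overall drive to hold this proton toward the N2 side. H2 should sit somewhat nearer N2 than O5, with N2-H2 stretched beyond a normal length and H2-O5 long but clearly formed.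

A neural network potential named OrbMol v2 supplied energies and structures.

The zero is the path's first minimum, in gas-phase electronic energy; in that minimum the molecules form one complex.

This step carries a 6.0 kcal/mol barrier. The blind guess of 4.0 kcal/mol for the barrier was 2.0 kcal/mol too low. Beside that barrier stands a -0.4 kcal/mol reaction energy between the two end minima, the products staying together as one complex. At this level and between these minima, the drive toward the neutral adduct is weaker than the forecaster expected. The barrier is counted from one arrangement and conformer of the partners, and a lower one may exist.

Now the geometry, with H7 as the proton to look at next. The reactant has an N7-H7 distance of 1.05 Å at the reactant end, and the saddle point has an N7-H7 length of 1.39 Å in the transition state. On the receiving side, the saddle point shows O3-H7 measuring 1.13 Å in the transition state, and the product has O3-H7 measuring 1.00 Å at the path's end.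

Bond orders are Wiberg values, taken from GFN2-xTB. The saddle point has an N7-H7 bond order of 0.32 in the transition structure and an O3-H7 bond order of 0.54. Around the two oxygens it has a C10-O3 bond order of 1.11 and an O5-C4 bond order of 1.37. For the other proton it has an N2-H2 bond order of 0.64 and an H2-O5 bond order of 0.25.

That other proton is H2, and its distances come last. The reactant has N2-H2 of length 1.05 Å in the path's first minimum. The saddle point shows N2-H2 of length 1.13 Å in the transition state. The forecast of 1.19 Å for N2-H2 was 0.06 Å too long.

On the oxygen side, the product has H2-O5 of length 1.00 Å in the path's last minimum. The saddle point carries H2-O5 at 1.41 Å in the transition structure. The guess of 1.36 Å for H2-O5 proved 0.05 Å too short. The potential was trained to match ωB97M-V/def2-TZVPD. To agree with DFT on like steps, the energy of the saddle point was lowered by three tenths of a kcal/mol. Zero-point energy is not part of the electronic energies, while a hydrogen moves in this step.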